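A: The forecaster saw the structures, the bonds that change, the level, the medium and the question, and it saw no number from the calculation. The step in front of it was `C[C:9](=[O:3])[C@H:7](C(F)F)[SiH3:1]>>C/[C:9]([O:3][SiH3:1])=[CH:7]/C(F)F`.

B: What does that drawing amount to?

A: As drawn, from left to right, this step is a 1,3-shift of a silyl group from carbon to oxygen.

B: Walk me through the atoms.

A: C7 carries the difluoromethyl group, one hydrogen and the silyl group, while C9 carries a methyl group and O3. Silicon bears three hydrogens. Si1-O3 forms and Si1-C7 breaks. C7-C9 rises to a double bond, and C9-O3 drops to a single bond.

B: What shape did the forecaster give the saddle point?

A: The forecaster pictured a cyclic transition state in which silicon would be hypervalent. It expected the departing carbon and the arriving oxygen to occupy the two axial sites.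

B: And what would decide the height of the barrier?

A: The forecaster reasoned that C7 would acquire negative charge as the bond to silicon lengthened and that the two fluorines would stabilise that charge. That should lower the barrier. A silicon with only hydrogens on it should also expand its coordination easily.

B: Anything pulling the other way?

A: The cyclic arrangement and the demand for hypervalent silicon should hold the barrier up.

B: What of the two bonds that silicon is trading?

A: A hypervalent silicon should stretch both of them beyond normal single bonds. The forecaster reasoned that the cyclic geometry would keep both partial bonds present at the saddle point. It concluded that the transition state would be central.

B: Now the calculation. Begin with the bond that breaks.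

A: The optimised reactant shows an Si1-C7 distance of 1.92 Å at the reactant end of the path, and the path reaches an Si1-C7 distance of 2.29 Å at the transition state. The forecast of 2.35 Å for Si1-C7 is 0.06 Å longer than the calculated value and counts as a hit.

B: And the bond that forms?

A: Coming from the other side, the product carries an Si1-O3 distance of 1.69 Å at the product end of the path, and the saddle point has an Si1-O3 distance of 1.93 Å at the transition state. The forecast of 2.05 Å for Si1-O3 is 0.12 Å longer than the calculated value and counts as a hit.

B: Lengths are one measure. What about the bonding at the saddle point?

A: For this part, the charges are IAO charges and the bond orders are of Wiberg's kind, in the IAO basis, at B3LYP-D3(BJ)/def2-SVP. The two bonds at silicon show an Si1-O3 bond order of 0.46 at the transition state and an Si1-C7 bond order of 0.40. The carbon-carbon-oxygen unit shows a C7-C9 bond order of 1.24 and a C9-O3 bond order of 1.45.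

B: Put those on a scale from one end of the path to the other.

A: Si1-O3 stands at 58% of its change in bond order, and Si1-C7 stands at 54% of its change in bond order. The two forming and breaking bonds have made 56% of their change in bond order on average, and the calculation assigns a synchronicity of 0.96 at the transition state.

B: So what is the look of the transition state?

A: The blind forecast that the transition state would be central holds: the saddle point is central. The path has a single stage.

B: What happens to the charges at silicon and at oxygen on the way there?

A: At silicon, the path runs from Si1 with a charge of 0.64 e at the reactant end of the path to Si1 with a charge of 0.74 e at the transition state. At oxygen, it runs from O3 with a charge of -0.41 e at the reactant end of the path to O3 with a charge of -0.45 e at the transition state.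

B: That leaves the energies. What is the convention for them?

A: Barriers are counted from the reactant at its lowest located minimum; unless something else is named they are given in electronic energy, in the gas phase, at PBE0-D3(BJ)/def2-SVP//B3LYP-D3(BJ)/def2-SVP. For the whole step, the calculation has a reaction energy in electronic energy between the separate, relaxed molecules of the two sides at PBE0-D3(BJ)/def2-SVP//B3LYP-D3(BJ)/def2-SVP in the gas phase that comes to -2.8 kcal/mol.

B: And how high is the saddle point?

A: The computed answer is a barrier of 33.0 kcal/mol in electronic energy above the reactant at its lowest located minimum at PBE0-D3(BJ)/def2-SVP//B3LYP-D3(BJ)/def2-SVP in the gas phase. The blind forecast of 27.0 kcal/mol for the barrier in electronic energy above the reactant at its lowest located minimum at PBE0-D3(BJ)/def2-SVP//B3LYP-D3(BJ)/def2-SVP in the gas phase lies 6.0 kcal/mol under the calculated value.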